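Let us begin with what you can read off the drawing of `N#Cc1cccc([C@@H:8]2[CH2:3][C:1](=O)[O:2]2)c1`. You see a four-membered ring made of C1, O2, C8 and C3. C1 carries the carbonyl oxygen and sits between O2 and the methylene carbon C3. C8 is bonded to O2, to C3 and to a benzene ring, and that benzene ring bears a cyano group in the position meta to C8.

What has to happen to reach `[CH2:3]=[CH:8]c1cccc(C#N)c1` and `O=[C:1]=[O:2]`? Two bonds of the small ring break: C3-C1 breaks and C8-O2 breaks. The other two ring bonds stay. C3-C8 rises to a double bond, the vinyl group of the styrene product. O2-C1 rises to a double bond, and with the carbonyl oxygen already on C1 you have carbon dioxide. The cyano group and the benzene ring are the same on both sides of the arrow.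

Now the energies, and with them a convention that you need to have in front of you: the level is B3LYP-D3(BJ)/def2-SVP in the gas phase and the energies are given in electronic energy, unless something else is named; a barrier is counted from the reactant at its lowest located minimum. The saddle point and the minima on both sides of it were optimised there, and every other level is a single point on those geometries.

How high is the barrier of this one step, and what does each of the other levels give for it? Taking the levels one name after another, on the geometries optimised at B3LYP-D3(BJ)/def2-SVP, the saddle point's and those of the minima on both sides, the barrier in electronic energy above the reactant at its lowest located minimum in the gas phase comes to 34.2 kcal/mol at B3LYP-D3(BJ)/def2-SVP, 34.9 kcal/mol at B3LYP/def2-SVP, 41.7 kcal/mol at M06-2X/def2-TZVP and 43.0 kcal/mol at ωB97X-D/def2-SVP.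

And the reaction energy of the step? The geometry's own level has a -11.9 kcal/mol reaction energy in electronic energy between the separate, relaxed molecules of the two sides at B3LYP-D3(BJ)/def2-SVP in the gas phase. With the dispersion term left out you find a -15.4 kcal/mol reaction energy in electronic energy between the separate, relaxed molecules of the two sides at B3LYP/def2-SVP//B3LYP-D3(BJ)/def2-SVP in the gas phase. Next in the row stands a -12.0 kcal/mol reaction energy in electronic energy between the separate, relaxed molecules of the two sides at M06-2X/def2-TZVP//B3LYP-D3(BJ)/def2-SVP in the gas phase. The fourth entry is a -7.4 kcal/mol reaction energy in electronic energy between the separate, relaxed molecules of the two sides at ωB97X-D/def2-SVP//B3LYP-D3(BJ)/def2-SVP in the gas phase.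

Which way does each barrier differ from that of the geometry's own level, and by how much? On the dispersion term, at B3LYP-D3(BJ)/def2-SVP, in electronic energy, the D3(BJ) dispersion term moves the barrier, counted from the reactant at its lowest located minimum, by 0.7 kcal/mol, which counts as about the same. For the next level, set against B3LYP-D3(BJ)/def2-SVP, M06-2X/def2-TZVP//B3LYP-D3(BJ)/def2-SVP raises the barrier, counted from the reactant at its lowest located minimum, by 7.5 kcal/mol, both in electronic energy in the gas phase. For the remaining one, set against B3LYP-D3(BJ)/def2-SVP, ωB97X-D/def2-SVP//B3LYP-D3(BJ)/def2-SVP raises the barrier, counted from the reactant at its lowest located minimum, by 8.8 kcal/mol, both in electronic energy in the gas phase.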